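`F/[CH:2]=[CH:6]/[CH:5]=[CH2:1].CC(C)[CH:9]=[O:7]`

Two bonds have to be made here: C1-C9 forms between the methylene end of the diene and the aldehyde carbon, and C2-O7 forms between the fluorine-bearing carbon and the aldehyde oxygen. No bond is broken outright. Inside the diene, C1-C5 drops to a single bond, C6-C2 drops to a single bond, and C5-C6 rises to a double bond. In the aldehyde, C9-O7 drops to a single bond.

The diene is `[CH2:1]=[CH:5]/[CH:6]=[CH:2]/F`, with fluorine on C2, and the aldehyde is `CC(C)[CH:9]=[O:7]`, with an isopropyl group on C9. The labelled equation is `F/[CH:2]=[CH:6]/[CH:5]=[CH2:1].CC(C)[CH:9]=[O:7]>>CC(C)[C@@H:9]1[CH2:1][CH:5]=[CH:6][C@@H:2](F)[O:7]1`. The product `CC(C)[C@@H]1CC=C[C@@H](F)O1` is a six-membered ring holding one oxygen, with the isopropyl group and the fluorine on the two carbons next to that oxygen.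

At the saddle point the reacting atoms C1, C5, C6, C2, O7 and C9 form a ring of six atoms, and the approach located is the exo one. The saddle point and the minima on both sides of it were optimised at B3LYP-D3(BJ)/def2-SVP in the gas phase. All other levels below are single points on those same structures.

What I want to know as a synthetic chemist is plain. How high is the climb to this saddle point? How much energy comes back once the ring is closed? And how does the answer depend on the level that is asked?

A word on bookkeeping comes before any energy: barriers are counted from the separated molecules; unless something else is named they are given in electronic energy, in the gas phase, at B3LYP-D3(BJ)/def2-SVP. At the level of the geometries the calculation finds a barrier of 19.3 kcal/mol in electronic energy above the separated molecules at B3LYP-D3(BJ)/def2-SVP in the gas phase. For the whole step it comes with a -34.0 kcal/mol reaction energy in electronic energy between the separate, relaxed molecules of the two sides at B3LYP-D3(BJ)/def2-SVP in the gas phase.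

Next I keep the name of the method and change only the basis set. The single points then show a barrier of 18.4 kcal/mol in electronic energy above the separated molecules at B3LYP-D3(BJ)/6-31G(d)//B3LYP-D3(BJ)/def2-SVP in the gas phase. As for the shift, set against B3LYP-D3(BJ)/def2-SVP, B3LYP-D3(BJ)/6-31G(d)//B3LYP-D3(BJ)/def2-SVP moves the barrier, counted from the separated molecules, by 0.9 kcal/mol, which counts as about the same, both in electronic energy in the gas phase. The ring closure has a -34.2 kcal/mol reaction energy in electronic energy between the separate, relaxed molecules of the two sides at B3LYP-D3(BJ)/6-31G(d)//B3LYP-D3(BJ)/def2-SVP in the gas phase.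

Then come the two levels of the other family. One of them yields a barrier of 24.8 kcal/mol in electronic energy above the separated molecules at ωB97X-D/6-311+G(d,p)//B3LYP-D3(BJ)/def2-SVP in the gas phase. Set against B3LYP-D3(BJ)/def2-SVP, ωB97X-D/6-311+G(d,p)//B3LYP-D3(BJ)/def2-SVP raises the barrier, counted from the separated molecules, by 5.5 kcal/mol, both in electronic energy in the gas phase. Its value for the overall step is a -35.2 kcal/mol reaction energy in electronic energy between the separate, relaxed molecules of the two sides at ωB97X-D/6-311+G(d,p)//B3LYP-D3(BJ)/def2-SVP in the gas phase.

The remaining level returns a barrier of 24.2 kcal/mol in electronic energy above the separated molecules at ωB97M-V/def2-TZVP//B3LYP-D3(BJ)/def2-SVP in the gas phase. The overall step has a -36.2 kcal/mol reaction energy in electronic energy between the separate, relaxed molecules of the two sides at ωB97M-V/def2-TZVP//B3LYP-D3(BJ)/def2-SVP in the gas phase. Set against B3LYP-D3(BJ)/def2-SVP, ωB97M-V/def2-TZVP//B3LYP-D3(BJ)/def2-SVP raises the barrier, counted from the separated molecules, by 4.9 kcal/mol, both in electronic energy in the gas phase.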